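When the two ends of an alkyne differ by nothing but a methyl group against an ethyl group, does it matter which way round the alkyne adds?

One molecule is `C=C/[CH:6]=[N+:7](/C)[CH2-:5]`. C6 carries a vinyl group and is double-bonded to N7, N7 carries a methyl group and the positive charge, and C5 is a methylene end with the negative charge. The other molecule is the alkyne `CC[C:8]#[C:2]C`, with the ethyl group on C8 and the methyl group on C2. At the drawing board I see a chain of C6, N7 and C5 and a pair of alkyne carbons: five ring atoms in all. A five-membered ring can close across them.

There are two ways to line them up. Path 1 is `C=C/[CH:6]=[N+:7](/C)[CH2-:5].CC[C:8]#[C:2]C>>C=C[C@H:6]1[N:7](C)[CH2:5][C:8](CC)=[C:2]1C`: C6-C2 forms and C5-C8 forms, giving `C=C[C@@H:6]1[C:2](C)=[C:8](CC)[CH2:5][N:7]1C`. The methyl-bearing C2 ends up next to C6 and the ethyl-bearing C8 next to C5. Path 2 is `C=C/[CH:6]=[N+:7](/C)[CH2-:5].CC[C:8]#[C:2]C>>C=C[C@H:6]1[N:7](C)[CH2:5][C:2](C)=[C:8]1CC`: C6-C8 forms and C5-C2 forms, giving `C=C[C@@H:6]1[C:8](CC)=[C:2](C)[CH2:5][N:7]1C`, with the ethyl-bearing C8 next to C6 and the methyl-bearing C2 next to C5. On either path C6-N7 drops to a single bond, and the triple bond between C2 and C8 is drawn double in the ring. The vinyl group on C6 and the methyl group on N7 stay where they are.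

Three things are open for anyone planning this reaction. How far apart do the two closing pairs of carbons stand at the top of the pass on each path? How high is each pass? And what, if anything, tells the two passes apart?

Start with the distances on path 1, where C6 reaches for C2 and C5 reaches for C8. The optimised structure has 2.64 Å for C6-C2 and 2.29 Å for C5-C8 at the transition state of path 1. Swap the ends of the alkyne, and C6 reaches for C8 while C5 reaches for C2. There, C5-C2 at the transition state of path 2, 2.31 Å, is shorter than C6-C8, 2.60 Å.

How far along the road to the ring do these structures stand? For the terms used from here on, charges are IAO charges and bond orders are Wiberg bond orders in the IAO basis, at B3LYP-D3(BJ)/def2-SVP. Placed on that road, the transition state is early in both paths.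

Now the height of each pass. For the energies, what follows is electronic energy at ωB97M-V/def2-TZVP on geometries from B3LYP-D3(BJ)/def2-SVP in the gas phase, with each barrier counted from the separated molecules, wherever nothing else is named. Side by side, the barrier in electronic energy above the separated molecules at ωB97M-V/def2-TZVP//B3LYP-D3(BJ)/def2-SVP in the gas phase on path 1, 3.7 kcal/mol, and that on path 2, 3.8 kcal/mol, are about the same. As a gap, the barrier in electronic energy above the separated molecules at ωB97M-V/def2-TZVP//B3LYP-D3(BJ)/def2-SVP in the gas phase of path 2 and that of path 1 lie 0.1 kcal/mol apart, which counts as about the same.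

Which way round, then? Path 1 and path 2 lie too close to name a winner.

What of the three-atom chain at the top of the pass? The two paths are about the same in the charge on C6 and the charge on C5, all at the transition state. The alkyne carbons carry -0.09 e on C2 at the transition state of path 1 and -0.09 e on C8. Swapped round, the alkyne carbons carry -0.09 e on C8 at the transition state of path 2 and -0.09 e on C2.

And once the ring is closed? The reaction energy in electronic energy between the separate, relaxed molecules of the two sides at ωB97M-V/def2-TZVP//B3LYP-D3(BJ)/def2-SVP in the gas phase on path 1, -80.3 kcal/mol, and that on path 2, -80.7 kcal/mol, are about the same.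

A second pair of barriers stands beside the ones above: the barrier in electronic energy above the separated molecules at B3LYP-D3(BJ)/def2-SVP in the gas phase on path 1, 1.0 kcal/mol, and that on path 2, 1.3 kcal/mol, are about the same.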